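`C[C:7](=[CH:1][CH-:5][N+:2](c1cc(F)cc(F)c1)=[CH2:3])[CH3:9]`

At one end of this molecule C3 is a methylene carbon double-bonded to a positively charged nitrogen, N2; at the other end C7 carries two methyl groups, and one of them, C9, holds the named hydrogen H9. Drawn in full, the step is `C[C:7](=[CH:1][CH-:5][N+:2](c1cc(F)cc(F)c1)=[CH2:3])[CH3:9]>>C[C:7](/[CH:1]=[CH:5]\[N:2](c1cc(F)cc(F)c1)[CH3:3])=[CH2:9]`. As drawn, from left to right, this step is a [1,6] shift of hydrogen from a methyl group, cis to the dipole on the far carbon of the vinyl group, to the methylene end of a vinyl azomethine ylide, giving an N-methyl-1-aminodiene. N2 also bears a phenyl ring with fluorine on both carbons meta to the nitrogen, and it is bonded to C5, a carbon with one hydrogen and a formal negative charge. C5 is joined to C1, and C1 is double-bonded to C7. The path of the hydrogen spans the six atoms C9, C7, C1, C5, N2 and C3, with C9 and C3 at its two ends. The H9-C9 bond breaks and the H9-C3 bond forms. Along the chain, C9-C7 rises to a double bond, C7-C1 drops to a single bond, C1-C5 rises to a double bond, and N2-C3 drops to a single bond. In the product both formal charges are gone: N2 is a neutral amine nitrogen carrying C3 as a new methyl group, C9 is a terminal methylene on C7, and C7 and N2 stand cis across the C1-C5 double bond. Electronic energies in the gas phase, barriers from the reactant at its lowest located minimum; both levels on geometries from B3LYP-D3(BJ)/def2-SVP. At B3LYP-D3(BJ)/def2-SVP this step's barrier is 3.5 kcal/mol, at ωB97M-V/def2-TZVP 5.3 kcal/mol: a move by +1.8 kcal/mol. In its class 127 steps are computed alike, median move +2.3 kcal/mol; the middle eight tenths reach from +1.2 kcal/mol to +3.3 kcal/mol: this step lies inside that span. For a next step computed alike expect the barrier at ωB97M-V/def2-TZVP within 1.1 kcal/mol of its barrier at B3LYP-D3(BJ)/def2-SVP plus the class's median: eight of ten or more of the counted steps lay inside. This step's own two misses: 1.8 kcal/mol with nothing added, 0.5 kcal/mol with the median added (5.8 kcal/mol against 5.3 kcal/mol); the second is within the allowance. This step is one of the 127 steps counted.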